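I read the drawing before anything else: `O=c1c(CN(Cc2ccccc2)/C=C/C(OC)=O)[c:4]([CH:9]=[CH2:1])oc2ccccc12.C1[CH:6]CCCC1>>O=c1c2c(o[c:4]([CH:9][CH2:1][CH:6]3CCCCC3)c1CN(Cc1ccccc1)/C=C/C(=O)OC)cccc2`.

At a glance the forecaster pictured a nucleophilic secondary radical at C6 attacking the terminal carbon C1. The unpaired electron would then move to C9. There it should be stabilised by conjugation with the ring. The forecaster pictured further delocalisation toward the ring carbonyl.

I pin down the class of the step. What happens here is an attack of a carbon radical at the unsubstituted end of a vinyl arene. I list what the drawing demands. C1-C6 forms. C1-C9 drops to a single bond.

Now I go on with the reasoning behind the forecast. The forecaster reasoned that C4 would be an electron-poor ring position. The vinyl group should therefore act as an extended acceptor. The electron-rich radical should enjoy polar matching with it. The forecaster argued that C1 would be easy to reach because it carries only hydrogens. The step should release energy, since a strong new single bond would outweigh the lost pi bond. The forecaster concluded that the transition state should be early. The forming C1-C6 bond should therefore be long at that point. For the barrier the forecaster reasoned that soft motions of the loosely held partners would stiffen at the transition state. That stiffening should add to the free-energy barrier. The entropy cost should stay smaller than it would be for separated partners.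

That is the whole forecast. I turn to numbers, and I fix the terms: values are gas-phase free energy (low modes after Grimme, at 298 K and 1 atm), counted from the complex of the two partners. Behind both energies and geometries stands a neural network potential named OrbMol v2.

How high is the climb? The calculation puts it at a barrier of 6.1 kcal/mol. The blind forecast of 6.0 kcal/mol for the barrier came out 0.1 kcal/mol too low. A single arrangement and conformer of the partners was followed, and a lower one is not ruled out.

What about the whole step? I note a reaction energy of -29.5 kcal/mol between the path's two minima.

Now the geometry. I take the two bonds at C9. I read C1-C9 measuring 1.33 Å at the reactant end of the path and C9-C4 measuring 1.47 Å at the reactant end. Next come C1-C9 measuring 1.35 Å in the transition structure and C9-C4 measuring 1.45 Å at the saddle. Then I write down C1-C9 measuring 1.49 Å at the path's product end and C9-C4 measuring 1.39 Å at the product end.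

One bond is left, the new one. I begin with a C1-C6 separation of 1.54 Å at the product end of the path. The question that matters for the forecast comes next. The calculation finds C1-C6 of length 2.43 Å at the saddle. The forecast of 2.32 Å for C1-C6 proved 0.11 Å too short. The potential stands in for ωB97M-V in def2-TZVPD.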